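Stand with me at the reactant end of the path, where every bond of the drawing is still in place. Here is the molecule you start from: `CC(C)C(C)(C)[S@@](C)=O`. With the reacting atoms labelled it becomes `C[CH:1](C)[C:9](C)(C)[S@@:2](C)=[O:6]`, and the whole step as drawn is `C[CH:1](C)[C:9](C)(C)[S@@:2](C)=[O:6]>>C[C:1](C)=[C:9](C)C.C[S:2][OH:6]`.

What can you read off the left side? C9 carries two methyl groups and the sulfur S2. S2 carries a methyl group and the oxygen O6. C1 is bonded to C9, and it carries two methyl groups and the hydrogen H1. So the atoms H1, C1, C9, S2 and O6 make a chain, with H1 at one end and O6 at the other.

The step drawn here, read from left to right, is a sulfoxide syn elimination.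

Now the right side. One molecule is `C[C:1](C)=[C:9](C)C`, in which C1 and C9 are joined by a double bond. The other is `C[S:2][OH:6]`, in which S2 keeps its methyl group and O6, and O6 carries the former H1. What has to change? H1-O6 forms, while H1-C1 and C9-S2 break. C1-C9 rises to a double bond, and S2-O6 drops to a single bond.

To follow all this you need two conventions. Unless something else is named, an energy here is an electronic energy at B3LYP-D3(BJ)/def2-SVP in the gas phase, and a barrier is counted from the minimum at the reactant end of the path. Bond orders are Wiberg bond orders in the IAO basis.

Put your finger on three connections now: H1-O6, H1-C1 and C9-S2. At 1% of the stretch of the path in which the bonds change the electronic energy at B3LYP-D3(BJ)/def2-SVP in the gas phase is 4.8 kcal/mol above the minimum at the reactant end of the path, with H1-O6 at 1.91 Å (bond order 0.06), H1-C1 at 1.11 Å (0.86), C9-S2 at 1.99 Å (0.75).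

Where along the path does the transition state lie? The transition state lies at 64% of the stretch of the path in which the bonds change. And how do H1-O6, H1-C1 and C9-S2 stand at that point? At 64% of the stretch of the path in which the bonds change the electronic energy at B3LYP-D3(BJ)/def2-SVP in the gas phase is 19.3 kcal/mol above the minimum at the reactant end of the path, with H1-O6 at 1.32 Å (bond order 0.37), H1-C1 at 1.29 Å (0.50), C9-S2 at 2.52 Å (0.34). How much of the bond-order change is done there? The three forming and breaking bonds have made 49% of their change in bond order at the transition state, on average: by that measure (under 40% early, over 60% late) it is central; where it lies on the way, in per cent of the stretch, is another measure.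

How high is the climb to this point? The calculation puts it at a 19.3 kcal/mol barrier in electronic energy above the minimum at the reactant end of the path at B3LYP-D3(BJ)/def2-SVP in the gas phase. Right beside it stands a 32.7 kcal/mol barrier in electronic energy above the minimum at the reactant end of the path at ωB97M-V/def2-TZVP//B3LYP-D3(BJ)/def2-SVP in the gas phase.

Now take the two bonds to H1. Do H1-C1 and H1-O6 change one after the other, or side by side? Along the path H1-C1 and H1-O6 change together. And which of the two has come further at the transition state? H1-C1 and H1-O6 are about equally far along at the transition state.

Go on past the transition state, and look once more at H1-O6, H1-C1 and C9-S2. At 98% of the stretch of the path in which the bonds change the electronic energy at B3LYP-D3(BJ)/def2-SVP in the gas phase is 4.1 kcal/mol above the minimum at the reactant end of the path, with H1-O6 at 0.99 Å (bond order 0.78), H1-C1 at 1.86 Å (0.07), C9-S2 at 2.80 Å (0.06).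

The point at 98% of that stretch is not the path's end: its energy stands 7.8 kcal/mol above the minimum at the product end of the path. For the step as a whole, the calculation arrives at a reaction energy of -3.7 kcal/mol in electronic energy between the minima at the two ends of the path at B3LYP-D3(BJ)/def2-SVP in the gas phase. Oxidised sulfur needs a larger basis than def2-SVP. With the geometries unchanged, a better level, ωB97M-V/def2-TZVP, gives this step a reaction energy of +6.1 kcal/mol. In electronic energy the step is therefore uphill, not downhill.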